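In `C[O:4][C:8](O)(O)[C:3](C)=[CH2:9]>>C[O:4][CH2:9][C:3](C)=[C:8](O)O` the bond to be made is C9-O4 and the bond to be broken is C8-O4. In this step a carbon-oxygen bond forms, a carbon-oxygen bond breaks, a carbon-carbon single bond becomes a double bond and a carbon-carbon double bond becomes a single bond; the steps of its class, steps that start from one molecule, taken from two public data sets and computed anew, all share this pattern of bonds between the same elements. The class takes in which changing bonds share an atom and leaves out all else in a structure; in size the members go up to 10 non-hydrogen atoms.

The reactant is an open chain of eight non-hydrogen atoms. C8 is a saturated carbon with four single bonds: one to O4, which carries a methyl group, two to hydroxyl groups, and one to C3. C3 is an alkene carbon; it bears a methyl group besides C8 and is double-bonded to C9, a terminal methylene carbon with two hydrogens. C8 and C9 are both bonded to C3 and share no bond with each other, and O4 has to pass from one to the other. At the saddle point the reacting atoms O4, C8, C3 and C9 form a ring of four atoms. C3-C9 drops to a single bond and C8-C3 rises to a double bond. The product has a methoxy group on C9, which is now a methylene carbon between O4 and C3. Its new alkene joins C3, bearing the methyl group and C9, to C8, bearing the two hydroxyl groups.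

Gas phase, electronic energies, barriers from the minimum at the reactant end of the path; the geometries come from B3LYP-D3(BJ)/def2-SVP. This step's barrier reads 69.3 kcal/mol at M06-2X/def2-TZVP and 65.0 kcal/mol at ωB97M-V/def2-TZVP, a move by -4.3 kcal/mol. For that change the class's median is -3.6 kcal/mol over 302 steps computed alike; eight of ten lie between -4.7 kcal/mol and -2.9 kcal/mol; this step lies inside that span. The barrier at ωB97M-V/def2-TZVP of a next step computed alike is estimated by its barrier at M06-2X/def2-TZVP with the class's median added, give or take 1.1 kcal/mol: of the steps counted, eight of ten or more bear that out. Left as it stands, this step's 69.3 kcal/mol at M06-2X/def2-TZVP lies 4.3 kcal/mol from its barrier at ωB97M-V/def2-TZVP; with the median added the sum reads 65.7 kcal/mol and misses by 0.7 kcal/mol: within the allowance. The 302 steps counted include this step.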